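Notes on `CO[C:9]1=[CH:8][C@@H:1]2[C:11](=O)[O:4][C@H:3]1[C:2](C)=[C:5]2SC>>CO[c:9]1[cH:8][cH:1][c:5](SC)[c:2](C)[cH:3]1.O=[C:11]=[O:4]`: the bonds to break are C1-C11 and C3-O4, and no bond forms between atoms that were apart in the reactant.

The step drawn here, read from left to right, is a retro-Diels-Alder loss of carbon dioxide from the bicyclic adduct of a 2-pyrone and an alkyne.

The reactant is bicyclic: a six-membered carbon ring spanned by a two-atom ester bridge. C1 and C3 are the bridgeheads, and each bears one hydrogen. C1 holds C11 of the bridge, with C8 and C5 as its ring neighbours; C3 holds O4, with C9 and C2 as its ring neighbours. C11 carries the carbonyl oxygen. In the carbon ring, C8-C9 and C5-C2 are the drawn double bonds. C9 bears a methoxy group, C5 a methylthio group, C2 a methyl group and C8 a hydrogen.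

The product side has two molecules. One is `CO[c:9]1[cH:8][cH:1][c:5](SC)[c:2](C)[cH:3]1`, a benzene ring built from the same six ring carbons. The other is `O=[C:11]=[O:4]`, carbon dioxide, made of C11, O4 and the carbonyl oxygen; C11-O4 rises to a double bond. In the benzene ring, C1-C8, C1-C5, C9-C3 and C3-C2 gain double-bond character, and C8-C9 and C5-C2 drop from drawn double bonds to ring bonds of the benzene ring. C1 and C3, drawn as stereocentres in the reactant, are stereocentres no longer.

All energies are electronic energies in the gas phase; the two levels differ in how the energy is computed, not in the structures: the geometries are those of B3LYP-D3(BJ)/def2-SVP; a reaction energy is the difference between the separate, relaxed molecules of the two sides. At B3LYP/def2-SVP this step's reaction energy is -47.8 kcal/mol; at B3LYP-D3(BJ)/def2-SVP it is -42.2 kcal/mol, a shift of +5.6 kcal/mol. Within the class, over 367 counted steps, the median shift is +5.7 kcal/mol and eight of ten fall between +5.4 kcal/mol and +6.4 kcal/mol; this step, one of those counted, lies inside that span. For a further step in this class, its reaction energy at B3LYP/def2-SVP plus 5.7 kcal/mol stands for the one at B3LYP-D3(BJ)/def2-SVP, give or take 0.7 kcal/mol (how far that span reaches from its median); it is the shift's spread that the margin measures: how near either level comes to the true value is another matter. Applied to this step, the rule turns -47.8 kcal/mol into -42.1 kcal/mol (plus 5.7 kcal/mol); at B3LYP-D3(BJ)/def2-SVP the calculation gives -42.2 kcal/mol; the difference, 0.1 kcal/mol, is inside the margin.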